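`Fc1cc(F)cc([C:7]#[N+:4][N-:5][CH:9]=[CH2:2])c1`

A phenyl ring with two fluorine atoms, both meta to the point of attachment, sits on C7, and a vinyl group, with C9 as its inner carbon and C2 as its methylene end, sits on N5 in the step as drawn: `Fc1cc(F)cc([C:7]#[N+:4][N-:5][CH:9]=[CH2:2])c1>>Fc1cc(F)cc([C:7]2=[N:4][N:5]=[CH:9][CH2:2]2)c1`.

As drawn, from left to right, this step is a 1,5-electrocyclisation of an N-vinyl nitrile imine.

The left side is one open-chain molecule, `[CH2:2]=[CH:9][N-:5][N+:4]#[C:7]c1cc(F)cc(F)c1`, whose chain runs from C7 through N4 and N5 to C9 and C2. Its formal charges stand on the two nitrogens, plus on N4 and minus on N5. C7-N4 is drawn as a triple bond and C9-C2 as a double bond. The right side is again one molecule, `Fc1cc(F)cc([C:7]2=[N:4][N:5]=[CH:9][CH2:2]2)c1`, drawn with no formal charge on any atom. Its ring has five members, three carbons and two nitrogens. The one new bond is C7-C2, which joins the carbon bearing the fluorinated phenyl ring to the methylene end and closes the ring. Of the bonds drawn on the left side, none is lost. C9-C2 drops to a single bond, N5-C9 rises to a double bond, and C7-N4 is drawn as a double bond on the right side.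

Each reaction energy is the difference between the reactant and the product, each at its lowest located minimum: what the product side has, less what the reactant side has; a single level serves throughout, B3LYP-D3(BJ)/def2-SVP in the gas phase, for geometries and harmonic frequencies too; the class is one in which one molecule becomes another. The correction of this step is +1.5 kcal/mol: its reaction energy is -38.5 kcal/mol in electronic energy and -37.0 kcal/mol with zero-point energy. Zero-point energy is what vibrations hold even at absolute zero; the number of molecules stays the same, so no free motion is traded for vibration: the correction comes from vibrations that have grown stiffer or softer. Over all 14,077 computed steps in which one molecule becomes another, whatever their class, none larger than 26 non-hydrogen atoms, the correction has a median of 0.0 kcal/mol, and four in five lie between -0.9 kcal/mol and +1.8 kcal/mol; without a class to go by, the estimate is the electronic reaction energy itself, give or take 1.8 kcal/mol. Counting this class alone, 133 steps give a median correction of +1.5 kcal/mol, four in five between +1.2 kcal/mol and +1.7 kcal/mol; the step told here stands inside that range. Knowing the class sharpens the estimate: add 1.5 kcal/mol to the electronic reaction energy of a further step to reach the one with zero-point energy, margin 0.3 kcal/mol (how far that range reaches from its median); the margins told here describe the correction's spread, not the reaction energy's accuracy. Here the rule by the count of molecules leaves -38.5 kcal/mol as it stands, and the calculation gives -37.0 kcal/mol: a gap of 1.5 kcal/mol, inside that rule's margin of 1.8 kcal/mol. The class's rule on this step: -38.5 kcal/mol plus 1.5 kcal/mol gives -37.0 kcal/mol, which is the computed value to the tenth; the nearer estimate is the class's. B3LYP-D3(BJ)/def2-SVP puts this step's electronic reaction energy too high: on the same geometries ωB97M-V/def2-TZVP gives -50.9 kcal/mol.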